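`C[Si](C)(C)[N:5]=[N+:3]=[N-:1].C[C:4]#[C:8]Br`

Two bonds have to be made in this step: N5-C4 forms and N1-C8 forms. Nothing is cut outright. The partners are the silyl azide `C[Si](C)(C)[N:5]=[N+:3]=[N-:1]` and the bromoalkyne `C[C:4]#[C:8]Br`. N5 carries the trimethylsilyl group and N1 is the free terminus of the azide; C4 carries the methyl group and C8 the bromine. The product `C[Si](C)(C)[n:5]1[n:3][n:1][c:8](Br)[c:4]1C` is a ring of five atoms in which the silylated nitrogen stands next to the methyl-bearing carbon. At the saddle point the reacting atoms N5, N3, N1, C8 and C4 form a ring of five atoms.

How high does this saddle point lie? The question has several answers, and each depends on what is counted and from where. Which kind of energy is meant? From which starting point does the count run?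

A convention comes before any value: energies are given in electronic energy at ωB97M-V/def2-TZVP//B3LYP-D3(BJ)/def2-SVP in the gas phase, unless something else is named, and a barrier is counted from the separated molecules. On that footing the cycloaddition has a 24.4 kcal/mol barrier in electronic energy above the separated molecules at ωB97M-V/def2-TZVP//B3LYP-D3(BJ)/def2-SVP in the gas phase.

The kind of energy is varied next, with the starting point kept. Zero-point energy is the vibrational energy that a molecule retains even in its lowest quantum state. With this term included, the computed value is a 25.0 kcal/mol barrier in electronic energy with zero-point energy above the separated molecules at ωB97M-V/def2-TZVP//B3LYP-D3(BJ)/def2-SVP in the gas phase. The thermal terms then lead to a 24.6 kcal/mol barrier in enthalpy above the separated molecules at ωB97M-V/def2-TZVP//B3LYP-D3(BJ)/def2-SVP in the gas phase. What happens on the way to free energy? The harmonic treatment yields a 36.6 kcal/mol barrier in free energy (harmonic, 1 atm) above the separated molecules at ωB97M-V/def2-TZVP//B3LYP-D3(BJ)/def2-SVP in the gas phase. At the level of the geometry, going from electronic energy to free energy (harmonic, 1 atm) at B3LYP-D3(BJ)/def2-SVP in the gas phase raises the barrier, counted from the separated molecules, by 12.3 kcal/mol. How are the low vibrational modes handled? With the alternative treatment of these modes the calculation finds a 37.4 kcal/mol barrier in free energy (low modes after Grimme, 1 atm) above the separated molecules at ωB97M-V/def2-TZVP//B3LYP-D3(BJ)/def2-SVP in the gas phase. The standard state is a further setting, and changing it leaves a 35.5 kcal/mol barrier in free energy (low modes after Grimme, 1 M) above the separated molecules at ωB97M-V/def2-TZVP//B3LYP-D3(BJ)/def2-SVP in the gas phase.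

The starting point of the count remains. From where else can the climb be counted? With the other starting point, the same saddle point shows a 29.0 kcal/mol barrier in electronic energy above the complex of the two partners at ωB97M-V/def2-TZVP//B3LYP-D3(BJ)/def2-SVP in the gas phase. The free-energy counterpart for this zero is a 29.9 kcal/mol barrier in free energy (low modes after Grimme, 1 atm) above the complex of the two partners at ωB97M-V/def2-TZVP//B3LYP-D3(BJ)/def2-SVP in the gas phase. How far apart do the two zeros lie at the level of the geometry? There, counted from the complex of the two partners the barrier in electronic energy at B3LYP-D3(BJ)/def2-SVP in the gas phase is 6.6 kcal/mol higher than counted from the separated molecules. One caution: in a basis of this size each partner borrows the other's basis functions once the two are close, which lowers the complex and the transition state by a few kcal/mol against the separated molecules (basis-set superposition).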